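Let us begin with the bonds that have to be made and broken in this reaction: `c1c[n:4][c:7]([N:5]=[N+:9]=[N-:8])cc1C1CCCC1>>c1c[n:4]2[n:8][n:9][n:5][c:7]2cc1C1CCCC1`. The step drawn here, read from left to right, is an azide-tetrazole ring closure.

Which bond is new? N4-N8 forms. And which bond breaks? As drawn, none does: every pair of atoms linked on the left is still linked on the right. What else do you see changing in the drawing? C7-N5, a single bond on the left, gains double-bond character on the right, while N5-N9, a double bond on the left, loses double-bond character. N8 is bonded to N9 on both sides of the arrow.

Now take the reactant atom by atom. What are you looking at? It is a pyridine ring with two groups on it. N4 is the ring nitrogen. It is bonded to C7 and to a ring carbon bearing a hydrogen, and it carries no substituent. C7 is the ring carbon directly beside N4, and it carries the azide group, attached through N5. Read along that group: N5 is bonded to C7 and to N9, N9 is the central nitrogen with a formal positive charge, and N8 is the terminal nitrogen with a formal negative charge, bonded to N9 alone.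

What else sits on the ring? The other neighbour of C7 is a ring carbon bearing a hydrogen. One atom further round comes the ring carbon that carries the cyclopentyl group, and this carbon stands opposite N4 across the ring. The cyclopentyl group therefore sits on none of the reacting atoms and beside none of them.

And the product? You have the same atoms, so the two molecules are isomers, and its drawing has no formal charges. N4 now has three bonds, to C7, to N8 and to its ring carbon. The five atoms N4, C7, N5, N9 and N8 have closed into a five-membered ring. This ring shares the two atoms N4 and C7 with the six-membered ring, and the cyclopentyl group stays on its ring carbon.

Energies are electronic, at B3LYP-D3(BJ)/def2-SVP in the gas phase, counted from the minimum at the reactant end of the path; how far a bond has come means the share made of its change in Wiberg bond order between the path's two ends. This step's barrier is 20.2 kcal/mol and its reaction energy +0.9 kcal/mol. The saddle point has N4-N8 at 1.99 Å (bond order 0.44). The forming bond has come 36% of its way at the saddle point; the 382 steps of its class computed alike show a median of 36%, eight of ten between 23% and 39%: this step lies inside that span. These steps split at their median reaction energy, +0.9 kcal/mol: the half with the lower reaction energies has its saddle points at a median of 25%, the other half at 38%: in this class the bonds have come less far at the saddle points of the steps with the lower reaction energies; this step is of the half with the lower reaction energies. Taken class by class, 87 classes computed alike: the classes' saddle points lie at a median of 27% in the third with the most downhill median reaction energies (-107.9 kcal/mol to -31.5 kcal/mol), 39% in the middle third, 51% in the third at the uphill end (-9.5 kcal/mol to +39.7 kcal/mol); this step's class, at +0.9 kcal/mol, belongs to the last third; for related steps textbooks know this direction, the more downhill the earlier the saddle point, as the Hammond postulate. Eight of ten or more of the steps of this step's class keep within 13 points of its median; allow for as much on a next step of the class; less far the lower that next step's reaction energy. B3LYP-D3(BJ)/def2-SVP puts this step's reaction energy too high: on the same geometries ωB97M-V/def2-TZVP gives -4.8 kcal/mol. In electronic energy the step is therefore downhill, not uphill. At ωB97M-V/def2-TZVP the median reaction energy for this step's class would be about -5 kcal/mol in place of +0.9 kcal/mol, so over half of the steps counted for it are downhill, not uphill.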